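The bonds to be made in `Fc1ccc([C:4]#[N+:7][CH2-:8])cc1.Fc1ccc([C:9]#[CH:3])cc1>>Fc1ccc([C:4]2=[N:7][CH2:8][C:9](c3ccc(F)cc3)=[CH:3]2)cc1` are C4-C3 and C8-C9, and none has to be broken outright. As drawn, from left to right, this step is a 1,3-dipolar cycloaddition of a nitrile ylide to an alkyne.

Look at the ylide as a chain of three heavy atoms: C4, N7 and C8. C4 carries a para-fluorophenyl group and is joined to N7 by a triple bond. N7 bears the formal positive charge. C8 is a methylene end with two hydrogens and the formal negative charge. The alkyne is a terminal one, with a triple bond between its two carbons. C3 is the end that carries a hydrogen, and C9 carries a second para-fluorophenyl group.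

The drawing pairs the atoms in a definite way. The aryl-bearing end of the ylide, C4, bonds to the hydrogen-bearing alkyne carbon, C3. The methylene end, C8, bonds to the aryl-bearing alkyne carbon, C9. C3-C9 drops to a double bond, and the triple bond between C4 and N7 is drawn as a double bond on the product side.

What is new in the product is a neutral five-membered ring of C4, N7, C8, C9 and C3. Its two aryl-bearing carbons, C4 and C9, have C3 and its hydrogen between them, and its methylene C8 sits between N7 and C9.

Both barriers count from the separated molecules, at B3LYP-D3(BJ)/def2-SVP in the gas phase, with geometries and harmonic frequencies of that level; in this class two molecules meet at the saddle point. A barrier with zero-point energy is the electronic barrier plus the change in the energy that vibrations retain at absolute zero. This step's barrier goes from 5.2 kcal/mol in electronic energy to 5.5 kcal/mol with zero-point energy: by +0.3 kcal/mol. 167 of this class's steps give a median correction of +0.9 kcal/mol; their middle four fifths span +0.5 kcal/mol to +1.2 kcal/mol; the step told here lies under that range. Adding 0.9 kcal/mol to the electronic barrier of each of these steps gave the one with zero-point energy to within 0.4 kcal/mol in at least four cases in five: the margin to keep. Applied here the rule yields 6.1 kcal/mol, the calculation 5.5 kcal/mol; that leaves 0.6 kcal/mol, which is outside the margin.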